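`C[SiH:4](C)[CH2:5]/[CH:3]=[CH:6]/[N+](=O)[O-]>>C[SiH:4](C)[C@H:6]([N+](=O)[O-])[CH:3]=[CH2:5]`

`CC(C)(C)/[CH:6]=[CH:3]/[CH2:5][SiH:4](C)C>>CC(C)(C)[C@H:6]([SiH:4](C)C)[CH:3]=[CH2:5]`

As drawn, from left to right, either reaction is a 1,3-silyl shift of an allylsilane.

What stays the same in both reactions is the silicon centre and the three-carbon chain that carries it. In the nitro member and in the tert-butyl member alike, Si4 bears two methyl groups and one hydrogen and is bonded to the methylene carbon C5. C5 is bonded to C3, and C3 is joined by a double bond to C6. Neither molecule contains a ring. In both reactions Si4-C6 forms and Si4-C5 breaks, which places silicon at the opposite end of the chain. C5-C3 rises to a double bond, and C3-C6 drops to a single bond. The two methyl groups and the hydrogen remain on silicon. The one group that is changed is the substituent on C6: a nitro group, attached through its nitrogen, in the nitro member, and a tert-butyl group, attached through its central carbon, in the tert-butyl member. It therefore sits directly on an atom that gains a bond, and it remains there in the product. Each product has a terminal alkene, C3 double-bonded to C5, attached to C6. C6 also bears silicon, one hydrogen and the changed group, and it is drawn as a stereocentre.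

A gap is called only where it is larger than 1.0 kcal/mol; all barriers here are electronic energies in the gas phase; the zero of both barriers is the reactant at its lowest located minimum; the energies at both levels rest on the geometries optimised at B3LYP-D3(BJ)/def2-SVP.

At B3LYP-D3(BJ)/def2-SVP the calculation gives 42.8 kcal/mol for the nitro member and 52.1 kcal/mol for the tert-butyl member: the two lie 9.3 kcal/mol apart, and the nitro member has the lower barrier.

The nitro member comes to a barrier of 42.7 kcal/mol at ωB97M-V/def2-TZVP, the tert-butyl member to one of 49.9 kcal/mol: the nitro member has the lower one, by 7.2 kcal/mol.

The change from B3LYP-D3(BJ)/def2-SVP to ωB97M-V/def2-TZVP moves the nitro member's barrier by -0.1 kcal/mol and the tert-butyl member's by -2.2 kcal/mol; with its sign, as the tert-butyl member's barrier less the nitro member's, the gap reads +9.3 kcal/mol and then +7.2 kcal/mol: a move of 2.1 kcal/mol.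

For the 245 pairs counted in this class, which 186 reactions make up, the sizes of the moves have these medians: 0.8 kcal/mol for a barrier, 0.5 kcal/mol for a gap; for eight of ten gaps the move is 1.5 kcal/mol or less; counted over the 158 pairs whose gap is called at B3LYP-D3(BJ)/def2-SVP: the same order at ωB97M-V/def2-TZVP in 135, the other order in none, too close to call in 23; the count holds this pair too.

Should a further pair of this class come up, what the gap is at B3LYP-D3(BJ)/def2-SVP serves as the estimate at ωB97M-V/def2-TZVP, and 1.5 kcal/mol is what eight of ten keep within; against a gap's 0.5 kcal/mol, a barrier's own median move is 0.8 kcal/mol: more, but not twice as much; the 1.5 kcal/mol comes from the spread of the gaps' moves and holds nothing of the error of either level.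

With 2.1 kcal/mol, the move of this pair's gap lies beyond the 1.5 kcal/mol that eight of ten keep; and the order stands: the lower barrier is the nitro member's at B3LYP-D3(BJ)/def2-SVP and at ωB97M-V/def2-TZVP.

How often such an estimate holds was counted on some computed cases of the class; for further cases it may hold less often.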